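Bonds to track in `CC(C)(C)[C:1]1=[C:6](C)[N:8](C)[C:3](=[O:2])[C:4]1=O>>CC(C)(C)[C:1](/[C:6](C)=[N:8]/C)=[C:4]=O.[C-:3]#[O+:2]`: N8-C3 breaks and C3-C4 breaks, both of them ring bonds. N8-C6 rises to a double bond, C4-C1 rises to a double bond, and C1-C6 drops to a single bond. C3-O2 is drawn as a double bond on the left and as a triple bond on the right.

As drawn, from left to right, this step is a loss of carbon monoxide from a pyrrole-2,3-dione to an imidoylketene.

Now the left side atom by atom. The reactant `C[C:6]1=[C:1](C(C)(C)C)[C:4](=O)[C:3](=[O:2])[N:8]1C` is one molecule, with a five-membered ring made of C1, C6, N8, C3 and C4. Going round it: C1 is double-bonded to C6, C6 is bonded to N8, N8 to C3, C3 to C4, and C4 closes back onto C1. So the ring holds one nitrogen and four carbons. C3 and C4 are neighbouring carbonyl carbons: C3 carries O2 and sits on N8, while C4 carries an oxygen with no label and sits on C1.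

Groups at the reacting atoms, for later reference: C1 bears a tert-butyl group, C6 bears a methyl group, and N8 bears a methyl group. C3 and C4 carry their oxygens and nothing else. Every ring atom is substituted, and no hydrogen sits directly on the ring.

Note to self on who is in which change. C3 is in three of them: N8-C3, C3-C4 and C3-O2. N8 is in N8-C3 and N8-C6, C6 is in N8-C6 and C1-C6, C1 is in C1-C6 and C4-C1, and C4 is in C4-C1 and C3-C4. So each of the five ring atoms has a part in the step, and the tert-butyl group stands on C1, right in the middle of the changes.

The right side has two molecules. C3 is the atom bonded to both N8 and C4, and both of those bonds go, so C3 leaves the ring with O2 as carbon monoxide, drawn with a negative charge on C3 and a positive charge on O2. The other product, `C/[N:8]=[C:6](\C)[C:1](=[C:4]=O)C(C)(C)C`, is an open chain. In it C4 keeps its oxygen and is double-bonded to C1, giving the ketene unit. C1 keeps its tert-butyl group and is singly bonded to C6. C6 keeps its methyl group and is double-bonded to N8, and N8 keeps its methyl group.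

How far a bond has come means the share that it has made of its change in Wiberg bond order between the path's two ends; energies are electronic, at B3LYP-D3(BJ)/def2-SVP, in the gas phase, counted from the minimum at the reactant end of the path. The step has a barrier of 53.3 kcal/mol and a reaction energy of +41.0 kcal/mol. The saddle point has N8-C3 at 2.06 Å (bond order 0.34) and C3-C4 at 2.29 Å (bond order 0.23). On the mean the two breaking bonds have come 73% of their way at the saddle point; the 193 steps of its class computed alike show a median of 74%, eight of ten between 72% and 77%: this step lies at the lower edge of that span, within a point of its end. Halved at the median of their reaction energies, +37.8 kcal/mol, these steps show a median of 73% at the saddle points of the less uphill half and of 75% in the other half: in this class the bonds have come less far at the saddle points of the less uphill steps; this step is of the more uphill half. Its class beside two others computed alike, in the order of their median reaction energies; each gives that median and the median of how far the bonds have come at the saddle points: a gas-phase insertion of a singlet carbene into the O-H bond of a single alcohol molecule, 81 steps: -64.2 kcal/mol, 48%; a ring closure of an alpha-diazoimine to a 1,2,3-triazole, 76 steps: -20.9 kcal/mol, 20%; this step's class, 193 steps: +37.8 kcal/mol, 74%. Eight of ten or more of the steps of this step's class keep within 3 points of its median; allow for as much on a next step of the class; less far the less uphill that next step is. On the same geometries the more reliable ωB97M-V/def2-TZVP gives this step a reaction energy of +31.4 kcal/mol. At ωB97M-V/def2-TZVP the median reaction energy for this step's class would be about +29 kcal/mol in place of +37.8 kcal/mol.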